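`O=C[C:8]1=[C:1](c2ccccc2)[CH2:2][C:5](=[O:3])[CH2:6]1>>O=C[C:8]([C:1](c1ccccc1)=[CH2:2])=[CH2:6].[C-:5]#[O+:3]`

`FC(F)(F)[C:8]1=[C:1](c2ccccc2)[CH2:2][C:5](=[O:3])[CH2:6]1>>[O+:3]#[C-:5].FC(F)(F)[C:8]([C:1](c1ccccc1)=[CH2:2])=[CH2:6]`

Taken from left to right as drawn, the one reaction is a cheletropic loss of carbon monoxide from a cyclic ketone to a diene and so is the other.

One swap separates these two: the formyl member has a formyl group on C8, and the trifluoromethyl member has a trifluoromethyl group there.

Left-hand side of each reaction: one cyclic ketone with five ring atoms and a phenyl substituent. Going round the ring: C8, C1, C2, C5, C6, then back to C8, with a double bond between C8 and C1, O3 double-bonded to C5, and the phenyl group on C1. Right-hand side of each: two separate molecules. One is carbon monoxide, made of C5 and O3. The other is an open-chain diene with C2, C1, C8 and C6 in a row, C2 and C6 being its methylene ends.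

Gone on the right are C2-C5 and C6-C5, the two bonds that tie C5 into the ring. The right-hand side has no bond between atoms that are unbonded on the left. What it has are new orders for bonds already there: C2-C1 rises to a double bond, C8-C6 rises to a double bond, C1-C8 drops to a single bond, and C5-O3 rises to a triple bond.

The swapped group sits directly on C8 on both sides, so on an atom whose bonds change. On the left, C6 stands between C8 and C5, so C8 holds neither breaking bond and the group is next to C6, an end of one of them. On the right, C8 is an inner carbon of the diene, bonded to C1 and to the methylene end C6.

Both reaction energies are defined alike: the difference between the separate, relaxed molecules of the two sides, with the left-hand side subtracted; lower means further towards the negative; at 1.0 kcal/mol or less apart, two reaction energies are too close to call; in the solvent model no structure is relaxed again: reactants and products stand as optimised in the gas phase; the four reaction energies are electronic energies, computed at B3LYP-D3(BJ)/def2-SVP.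

In the gas phase the reaction energy of the formyl member is 33.9 kcal/mol and that of the trifluoromethyl member 32.4 kcal/mol: the trifluoromethyl member is lower in reaction energy by 1.5 kcal/mol.

For the reaction energy in a conductor-like polarizable continuum model of toluene the calculation returns 35.9 kcal/mol for the formyl member and 34.0 kcal/mol for the trifluoromethyl member, so that the trifluoromethyl member lies 1.9 kcal/mol lower.

Subtracting the formyl member's reaction energy from the trifluoromethyl member's gives the energy of a formal exchange: the trifluoromethyl member's reaction forwards, the formyl member's backwards.

Putting the conductor-like model of toluene in place of the gas phase shifts the formyl member's reaction energy by +2.0 kcal/mol and the trifluoromethyl member's by +1.6 kcal/mol; the difference reads -1.5 kcal/mol in the gas phase and -1.9 kcal/mol in the conductor-like model of toluene and so changes by 0.4 kcal/mol.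

For this class the count runs over 320 pairs, which draw on 264 reactions: the median shift of a reaction energy is 1.3 kcal/mol in size, the median change of a difference 0.2 kcal/mol; eight in ten differences change by 0.4 kcal/mol or less; 192 pairs can be ranked in the gas phase, and in the conductor-like model of toluene the ranking is unchanged in 178, reversed in none and lost, as too close, in 14; this pair was itself counted.

If a further pair from the class is to be judged, take the difference as it stands in the gas phase and use that value in the conductor-like model of toluene: eight pairs out of ten stay within 0.4 kcal/mol; in 178 of the 192 ranked pairs the lower member stays the same; for a single reaction energy the median shift is 1.3 kcal/mol, two times the difference's 0.2 kcal/mol or more; whether the continuum model is right in itself, these counts do not say.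

Held against that rule, this pair's difference changes by 0.4 kcal/mol, within the rule's 0.4 kcal/mol; in the gas phase as in the conductor-like model of toluene, the lower reaction energy belongs to the trifluoromethyl member.

How often such an estimate holds was counted on some computed cases of the class; for further cases it may hold less often.

The gas-phase reaction energies are better taken from ωB97M-V/def2-TZVP, which on the same geometries gives +28.0 kcal/mol for the formyl member and +25.9 kcal/mol for the trifluoromethyl member.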